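Let us put the step on the board: `COC[C:1]#[N+:4][S-:9].C[C:6](c1c(F)c(F)c(F)c(F)c1F)=[O:2]>>COC[C:1]1=[N:4][S:9][C@:6](C)(c2c(F)c(F)c(F)c(F)c2F)[O:2]1`. On C1 we have a methoxymethyl group, and C1 is triply bonded to N4, which carries a formal positive charge and is joined to S9, with its formal negative charge. C6 carries a methyl group and a pentafluorophenyl ring, and it is doubly bonded to O2. Partner A is `COC[C:1]#[N+:4][S-:9]`, which bears C1, N4 and S9, and partner B is `C[C:6](=[O:2])c1c(F)c(F)c(F)c(F)c1F`, which bears O2 and C6. The step drawn here, read from left to right, is a 1,3-dipolar cycloaddition of a nitrile sulfide to a carbonyl group.

Two bonds form, C1-O2 and S9-C6, and O2-C6 drops to a single bond. C1-N4 is drawn triple on the left and double on the right. The product as drawn holds a five-membered ring.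

Is there an intermediate between the two ends of the path? The path runs in one stage. So we go straight to the saddle point and ask how long the forming bonds are there. The optimised structure has lengths of 1.90 Å for C1-O2 and 2.58 Å for S9-C6 at the transition state. The drawn ring closes with C1-O2 at 1.37 Å at the product end of the path and S9-C6 at 1.90 Å.

How far has each bond come? The charges are IAO charges and the bond orders are of Wiberg's kind, in the IAO basis, at B3LYP-D3(BJ)/def2-SVP. The bond order of C1-O2 at the transition state, 0.35, and that of S9-C6, 0.35, are about the same. Along the way to the product, C1-O2 has covered 34% of the way to its product bond order at the transition state, and S9-C6 has covered 38% of the way to its product bond order. The two old bonds stand at a C1-N4 bond order of 2.20 and an O2-C6 bond order of 1.46. Where does the saddle point lie between the two ends? The transition state is early.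

Which partner gives electrons? Partner A has given up 0.15 e of charge at the transition state, and partner B has taken up 0.15 e of charge at the transition state. What happens on S9? The computed charge goes from -0.14 e on S9 at the reactant end of the path to 0.00 e on S9 at the transition state.

Now we turn to energies, and one convention covers them: unless the sentence names something else, read every energy as enthalpy at ωB97X-D/def2-TZVP on geometries from B3LYP-D3(BJ)/def2-SVP in the gas phase and every barrier as measured from the complex of the two partners. For the frontier orbitals, the gap from the HOMO of partner B to the LUMO of partner A at B3LYP-D3(BJ)/def2-SVP, 6.7 eV, is larger than the gap from the HOMO of partner A to the LUMO of partner B at B3LYP-D3(BJ)/def2-SVP, 3.7 eV. What does it cost to bend each partner into shape? The electronic distortion energy of partner A at B3LYP-D3(BJ)/def2-SVP in the gas phase, 20.4 kcal/mol, is larger than that of partner B, 8.1 kcal/mol. Against that cost stands an electronic interaction energy of -29.5 kcal/mol between the two distorted partners at the transition state at B3LYP-D3(BJ)/def2-SVP in the gas phase.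

How high is the climb? The calculation gives a barrier of 16.0 kcal/mol in enthalpy above the complex of the two partners at ωB97X-D/def2-TZVP//B3LYP-D3(BJ)/def2-SVP in the gas phase. And where does the step end? We arrive at a reaction energy of -21.7 kcal/mol in enthalpy between the minima at the two ends of the path at ωB97X-D/def2-TZVP//B3LYP-D3(BJ)/def2-SVP in the gas phase.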